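`CC(=O)/[CH:5]=[N+:4](/C)[O-:2].N#CC[CH:3]=[CH2:9]>>CC(=O)[C@@H:5]1[N:4](C)[O:2][C@H:3](CC#N)[CH2:9]1`

`CC(=O)/[CH:5]=[N+:4](/C)[O-:2].O=[N+]([O-])[CH:3]=[CH2:9]>>CC(=O)[C@@H:5]1[N:4](C)[O:2][C@H:3]([N+](=O)[O-])[CH2:9]1`

Each of the two reactions drawn here, read from left to right, is a 1,3-dipolar cycloaddition of a nitrone to an alkene.

In the cyanomethyl member and the nitro member alike, the nitrone is the same molecule: C5 carries an acetyl group and one hydrogen and is double-bonded to N4, and N4 bears a methyl group, a formal positive charge and O2, which holds a formal negative charge. The partner in each member is an alkene with the double bond C9-C3. C9 is a methylene end, and C3 carries one hydrogen and the one group that differs. In both members two bonds form, C5-C9 and O2-C3. C5-N4 drops to a single bond, C9-C3 drops to a single bond, and the formal charges on N4 and O2 are gone in the products. In the cyanomethyl member C3 bears a methylene unit that carries a cyano group; in the nitro member C3 bears a nitro group through its nitrogen. In each case the changed group stands directly on C3, an atom of the new O2-C3 bond. Each product is a saturated five-membered ring, running C5, N4, O2, C3, C9, with the acetyl group on C5, the methyl group on N4, and the cyanomethyl or nitro group on C3.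

The two barriers have one kind of zero: the separated molecules; one set of geometries, from B3LYP-D3(BJ)/def2-SVP, serves both kinds of energy, and the harmonic frequencies come from there too; the barriers are told at B3LYP-D3(BJ)/def2-SVP, in the gas phase, all of them; two barriers that lie 1.0 kcal/mol or less apart count as too close to call; the free energies are for 298.15 K, each molecule taken as an ideal gas at 1 atm; at the saddle point the two molecules move as one: of two molecules' translation and rotation only one molecule's is left, and the free energy counts that loss where the electronic energy does not.

In electronic energy the calculation gives 8.1 kcal/mol for the cyanomethyl member and 4.0 kcal/mol for the nitro member; the nitro member's is the lower by 4.1 kcal/mol.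

In free energy one finds a barrier of 21.9 kcal/mol for the cyanomethyl member and of 18.4 kcal/mol for the nitro member: the nitro member has the lower one, by 3.5 kcal/mol.

The cyanomethyl member's barrier moves by +13.8 kcal/mol from electronic energy to free energy, the nitro member's by +14.4 kcal/mol; the gap between the two, counted as the nitro member's barrier less the cyanomethyl member's, changes from -4.1 kcal/mol to -3.5 kcal/mol, by 0.6 kcal/mol.

Among 161 counted pairs that 208 reactions of the class form, the same change of the kind of energy moves a barrier by 14.5 kcal/mol in the median and a pair's gap by 0.5 kcal/mol, sizes without sign; eight of ten gaps move by 0.8 kcal/mol or less; counted over the 97 pairs whose gap is called in electronic energy: the same order in free energy in 80, the other order in none, too close to call in 17; this pair is among those counted.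

For a further pair of this class, the gap in electronic energy stands for the gap in free energy, give or take 0.8 kcal/mol in eight cases of ten; a barrier by itself moves by 14.5 kcal/mol in the median, at least twice as far as a gap (0.5 kcal/mol); these numbers leave aside how near the harmonic treatment comes to the truth.

This pair's gap moves by 0.6 kcal/mol, within the 0.8 kcal/mol that eight of ten keep; the pair's order holds: the nitro member has the lower barrier in electronic energy and in free energy.

How often such an estimate holds was counted on some computed cases of the class; for further cases it may hold less often.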